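The forecaster saw the drawn structures, the list of bonds that change, and the method and medium; it saw no energy, no length and no bond order. The reactant is `[H]/N=C(OC)/C(O)=C/N`, with labels `[H]/[N:3]=[C:2]([O:5]C)/[C:6](O)=[CH:9]/N`, and the product is `C[O:5][CH:9](N)[C:6](O)=[C:2]=[NH:3]`. Read off the drawing, the methoxy oxygen O5 moves from one carbon to another: C2-O5 breaks and C9-O5 forms. C2 and C9 are both joined to C6, so the reacting atoms O5, C2, C6 and C9 close a ring of four atoms at the transition state. C6-C9 drops to a single bond and C2-C6 rises to a double bond, which leaves C2 doubly bonded on both sides in the product.

The forecaster reasoned that a shift of a saturated group across a three-carbon unit through so tight a ring should cost a great deal. It thought that the lone pairs on oxygen could ease the passage somewhat, since the imine nitrogen next to the departing carbon might take up the developing multiple-bond character. The forecaster judged that the receiving carbon would give little help, since its amino group should make it rich in electrons; that premise is probably mistaken, as the amino group of an enamine enriches the far carbon, here C6. The forecaster argued that the product would give up the conjugated arrangement of the reactant for a cumulene, so that the step should be energetically costly. From this the forecaster inferred a transition state that would look like the product. The breaking bond was expected to be stretched a long way, and the forming bond was expected to be already advanced. The forecaster pictured the oxygen almost symmetrically over the three carbons, so the two distances should come out close to each other, and the forming bond should be the shorter one.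

In the calculation the path runs in one stage. The saddle point shows lengths of 1.92 Å for C9-O5 and 1.83 Å for C2-O5 at the transition state. The guess that the forming bond would be the shorter one does not hold. For the electronic side, by bond order is meant the Wiberg bond order in the IAO basis, by charge the IAO charge, at B3LYP-D3(BJ)/def2-SVP. The migrating oxygen keeps a C2-O5 bond order of 0.42 at the transition state and has a C9-O5 bond order of 0.40. As for the progress, on average the two forming and breaking bonds stand at 51% of their change in bond order. For the energies, barriers are counted from the minimum at the reactant end of the path; unless something else is named they are given in electronic energy, in the gas phase, at ωB97M-V/def2-TZVP//B3LYP-D3(BJ)/def2-SVP. The calculation gives a barrier of 71.1 kcal/mol in electronic energy above the minimum at the reactant end of the path at ωB97M-V/def2-TZVP//B3LYP-D3(BJ)/def2-SVP in the gas phase. It also gives a reaction energy of 35.5 kcal/mol in electronic energy between the minima at the two ends of the path at ωB97M-V/def2-TZVP//B3LYP-D3(BJ)/def2-SVP in the gas phase.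

On the height of the climb: the blind forecast of 45.0 kcal/mol for the barrier in electronic energy above the minimum at the reactant end of the path at ωB97M-V/def2-TZVP//B3LYP-D3(BJ)/def2-SVP in the gas phase came out 26.1 kcal/mol too low. On the place of the saddle point along the path: the blind forecast that the transition state would be late does not hold: this is a central transition state. On the bond to the receiving carbon: the blind forecast of 1.95 Å for C9-O5 at the transition state came out 0.03 Å too long, which counts as a hit. On the bond to the carbon that is left: the forecast of 2.05 Å for C2-O5 came out 0.22 Å too long.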